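Looking at `C#[C:3][CH2:2][CH2:9][C:1](=O)CO`, the forecaster thought at once of an extrusion, and it reasoned that a small cyclic arrangement of reacting carbons should give poor orbital overlap. Let us draw what the structures themselves say. In the reactant the two methylene carbons C2 and C9 sit between the alkynyl carbon C3 and the carbonyl carbon C1. On the product side we have `C#[C:3][C:1](=O)CO` and `[CH2:2]=[CH2:9]`. C9-C1 breaks, C2-C3 breaks, and C1-C3 forms. C9-C2 rises to a double bond. The reacting atoms form a ring of four atoms at the transition state.

From that poor overlap the forecaster expected a very high barrier. It reasoned that the substituents should offer some relief, because the alkynyl carbon could bridge and the carbonyl carbon could accept electron density. The forecaster pictured C3 bridging between C2 and C1. The breaking contact from C3 to C2 was expected to be strongly stretched, and the new contact to C1 was expected to be only partly developed. The forecaster judged that the reaction should cost energy and that the breaking bonds should be heavily elongated, so it expected a transition state that looks like the fragments.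

The energies are electronic energies at B3LYP-D3/TZVP in the gas phase, each side as the set optimised it, each molecule on its own: the energies and the saddle point come from the RGD1 data set, which assigned the saddle point to this reaction with a trained classifier and reports no path followed from it at a DFT level. Ours are the bond orders (Wiberg, IAO basis) and the IAO charges, at B3LYP-D3(BJ)/def2-SVP on the set's geometries.

We begin with the geometry of the four-membered ring. For the new bond, the optimised saddle point has C1-C3 measuring 1.67 Å at the transition state. On that distance, the forecast of 1.90 Å for C1-C3 was 0.23 Å too long. Next we turn to the bond between the alkynyl carbon and its methylene neighbour, where we find C2-C3 measuring 2.02 Å. The forecast of 2.10 Å for C2-C3 was 0.08 Å too long, which counts as a hit. The other breaking bond completes the ring, and C2-C3 at the transition state, 2.02 Å, is longer than C9-C1, 1.74 Å.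

Now the energies, which we write beside the drawing. The calculation gives a 33.1 kcal/mol reaction energy. Seen from the other side, ethene and the ynone face a reverse barrier of 50.7 kcal/mol above the separate products. For the forward direction we read an 83.8 kcal/mol barrier above the reactant. As to its height, the blind forecast of 100.0 kcal/mol for the barrier was 16.2 kcal/mol too high.

What remains is how far each bond stands at the saddle point, and here the bond orders speak. For the forming bond, C1-C3 has made 67% of its change in bond order at the transition state. Of the two breaking bonds, C2-C3 has made 65% of its change in bond order, and C9-C1 has made 34% of its change in bond order. The ethene carbons show a C9-C2 bond order of 1.22. Over the ring as a whole, on average the three forming and breaking bonds stand at 55% of their change in bond order. Regarding where the saddle point lies between the two sides, the blind forecast that the transition state would be late does not hold: this is a central transition state.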